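`C/[CH:9]=[CH:3]/[CH:4]=[CH:8]/C.CC(=O)[C:7]#[CH:2]`

Which bonds have to be made at C9, C2, C8 and C7, and which others change, can be read from the reaction as drawn: `C/[CH:9]=[CH:3]/[CH:4]=[CH:8]/C.CC(=O)[C:7]#[CH:2]>>CC(=O)[C:7]1=[CH:2][C@@H:9](C)[CH:3]=[CH:4][C@H:8]1C`. As drawn, from left to right, this step is a Diels-Alder reaction with an alkyne as the dienophile. Turning an acyl group about its bond to the alkyne carbon can give more than one saddle point, and only one of them is given here, so its barrier is not shown to be the lowest; in a check of twelve reactions of ester and ketone alkynes (b3lyp-d3bj with def2-svp, three starts each, one group turned) two or three were found, the next about as high as the lowest on ten. The diene is `C/[CH:9]=[CH:3]/[CH:4]=[CH:8]/C`, a six-carbon chain with double bonds at C9-C3 and C4-C8, both drawn trans, and a methyl group on each of its end carbons, C9 and C8. The dienophile is `[CH:2]#[C:7]C(C)=O`, a ketone whose triple bond joins C2 and C7: C2 bears a hydrogen and C7 bears the acetyl group. The two ends of the diene take up the two alkyne carbons, with a new bond at C9-C2 and another new bond at C8-C7. C9-C3 drops to a single bond, and so does C4-C8. C3-C4 rises to a double bond, and C2-C7 drops to a double bond. The product, `CC(=O)[C:7]1=[CH:2][C@@H:9](C)[CH:3]=[CH:4][C@H:8]1C`, has a new six-membered carbon ring. C9 and C8 are now ring carbons, each bearing a methyl group and a hydrogen and each drawn as a stereocentre, and C7 carries the acetyl group on the ring. Barriers from the separated molecules, in electronic energy, in the gas phase, on geometries optimised at B3LYP-D3(BJ)/def2-SVP. 9.8 kcal/mol at B3LYP-D3(BJ)/def2-SVP, 12.7 kcal/mol at B3LYP-D3(BJ)/def2-TZVP: this step's barrier moves by +2.9 kcal/mol between the two. Computed alike, 377 steps of its class show a median move of +2.9 kcal/mol; eight of ten moves range from +2.1 kcal/mol to +4.0 kcal/mol: this step lies inside that span. In eight of ten or more of these steps the class's median, added to the barrier at B3LYP-D3(BJ)/def2-SVP, gave the barrier at B3LYP-D3(BJ)/def2-TZVP to within 1.1 kcal/mol: on a next step of the class computed alike allow for that much. Left as they are, this step's two barriers are 2.9 kcal/mol apart; once the median is added the distance is 0.0 kcal/mol (the sum: 12.7 kcal/mol): within the allowance. This step is itself among the 377 steps counted.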